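Start with what sits on the reacting atoms, as the drawing has them: `FC(F)(F)[C:10]([CH:9]=[C:8]=[O:4])=[O:7].FC(F)(F)[C:6]#[CH:1]>>FC(F)(F)[c:10]1[cH:9][c:8](=[O:4])[c:6](C(F)(F)F)[cH:1][o:7]1`. The two partners are `O=C=CC(=O)C(F)(F)F` and `C#CC(F)(F)F`, and the product is `O=c1cc(C(F)(F)F)occ1C(F)(F)F`. As drawn, from left to right, this step is a [4+2] cycloaddition of an alpha-oxoketene with an alkyne to a 4H-pyran-4-one.

On the ketene partner, C10 carries a trifluoromethyl group and holds O7 by a double bond, so that end of the molecule is a trifluoromethyl ketone. C9, the next carbon along the chain, carries one hydrogen. C8 is the ketene carbon that holds O4 by a double bond, and it carries no further group. On the alkyne, the two carbons differ: C1 is the terminal carbon and carries a hydrogen, while C6 carries the other trifluoromethyl group. One of the two trifluoromethyl groups therefore stands directly on an atom that takes a new bond, C6. The other stands on C10, right beside O7.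

Two bonds form. O7-C1 joins the ketone oxygen to the hydrogen-bearing end of the alkyne. C8-C6 joins the ketene carbon to the alkyne carbon that bears the trifluoromethyl group. The chain O7, C10, C9, C8 is thus tied at both of its ends to the two carbons of the alkyne, and a ring closes. The product has a six-membered ring, and walking round it from the oxygen gives O7, C1, C6, C8, C9, C10.

No bond is lost in this step; everything else is a shift of bond orders. O7-C10, the ketone double bond of the partner, drops to a single bond, and O7 becomes the ring oxygen between C1 and C10. C10-C9 rises to a double bond. C9-C8, one of the two double bonds of the ketene, drops to a single bond. C1-C6 drops from a triple to a double bond. O4-C8 is drawn as a double bond on both sides of the arrow: O4 is the ketene oxygen in the partner and the carbonyl oxygen of the ring in the product.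

In the product, C6 keeps its trifluoromethyl group and stands beside the carbonyl carbon C8. C10 keeps its trifluoromethyl group and stands beside the ring oxygen. The hydrogens on C1 and C9 stay on the carbons that carried them in the partners.

A bond's progress is the share made of its change in Wiberg bond order from end to end of the path; the energies, electronic, in the gas phase, at B3LYP-D3(BJ)/def2-SVP, count from the complex of the two partners. 19.9 kcal/mol is the barrier, -60.3 kcal/mol the reaction energy. At the saddle point O7-C1 measures 2.10 Å (bond order 0.24) and C8-C6 measures 2.18 Å (bond order 0.27). The 244 steps of its class, computed alike, have a median of 24% for how far the two forming bonds have come at the saddle point, and eight of ten lie between 15% and 27%; here it is 24% on the mean: this step lies inside that span. Up to a reaction energy of -58.4 kcal/mol, their median, these steps make up the more downhill half, with saddle points at a median of 23%; the other half at 25%: in this class the bonds have come less far at the saddle points of the more downhill steps; this step is of the more downhill half. Beside two other classes computed alike, from the most downhill on, each with its median reaction energy and the median of how far the bonds have come at its saddle points: this step's class, 244 steps: -58.4 kcal/mol, 24%; a ring closure of an N-acyl nitrile imine to a 1,3,4-oxadiazole, 97 steps: -31.8 kcal/mol, 16%; a [2+2] cycloreversion of a 4-alkylidene beta-lactone to two ketenes, 53 steps: +24.5 kcal/mol, 57%. In 0 of every 100 steps of this step's class the bond that stands in O7-C1's place is further along at the saddle point than the one in C8-C6's, in 67 the other way round; in 33 the two are level or no call can be made; for this step no call can be made. Eight of ten or more of the steps of this step's class keep within 9 points of its median; allow for as much on a next step of the class; less far the more downhill that next step is. At the more reliable ωB97M-V/def2-TZVP the median reaction energy for the ring closure of an N-acyl nitrile imine to a 1,3,4-oxadiazole would be about -41 kcal/mol in place of -31.8 kcal/mol.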